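Read from the structures as drawn, the reaction is `[CH2:4]=[N+:5]=[N-:3].FC(F)(F)Oc1ccc([C:6]#[N:1])cc1>>FC(F)(F)Oc1ccc([C:6]2=[N:1][N:3]=[N:5][CH2:4]2)cc1`. As drawn, from left to right, this step is a 1,3-dipolar cycloaddition of a diazo compound to a nitrile. The diazo compound is diazomethane, `[CH2:4]=[N+:5]=[N-:3]`, a chain of three heavy atoms. C4 carries two hydrogens and a double bond to the central N5. N5 bears the formal positive charge, and the terminal N3 bears the formal negative charge and carries no substituent. The nitrile, `[N:1]#[C:6]c1ccc(OC(F)(F)F)cc1`, supplies the other two reacting atoms. Its C6 is bonded to a benzene ring and joined by a triple bond to N1, a terminal nitrogen with no further group. Para to the cyano group, the benzene ring carries a trifluoromethoxy group, whose oxygen links the ring to a carbon bearing three fluorines. The reacting carbons therefore differ in what they carry: C4 has its two hydrogens, and C6 has the aryl group.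

Two bonds form in this step. C4-C6 joins the methylene carbon to the nitrile carbon, and N3-N1 joins the two terminal nitrogens. At the saddle point the reacting atoms C4, N5, N3, N1 and C6 form a ring of five atoms. C4-N5, a double bond in the diazo compound, drops to a single bond. C6-N1, a triple bond in the nitrile, is drawn as a double bond in the product. N5-N3 is drawn as a double bond on both sides of the arrow. The product, `FC(F)(F)Oc1ccc([C:6]2=[N:1][N:3]=[N:5][CH2:4]2)cc1`, holds a new five-membered ring of three nitrogens and two carbons, with the aryl group on C6, a ring methylene at C4, and no formal charges. Gas phase, electronic energies, barriers from the separated molecules; the geometries come from B3LYP-D3(BJ)/def2-SVP. From B3LYP/def2-SVP to B3LYP-D3(BJ)/def2-SVP this step's barrier goes from 23.0 kcal/mol to 17.9 kcal/mol: by -5.1 kcal/mol. For that change the class's median is -6.6 kcal/mol over 44 steps computed alike; eight of ten lie between -8.7 kcal/mol and -5.2 kcal/mol; this step lies over the upper end of that span. What to allow for on a next step of this class computed alike: 2.1 kcal/mol around the barrier at B3LYP/def2-SVP with the class's median added, as in eight of ten or more of these steps. For this step too the sum came within the allowance: 16.4 kcal/mol, 1.5 kcal/mol from its barrier at B3LYP-D3(BJ)/def2-SVP; the allowance is the longer of the span's two sides, so a step beyond the span's nearer end can still lie within the allowance; without the median added the miss is 5.1 kcal/mol; this step is itself among the 44 steps counted.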